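`C1CC[CH2:8][C@@:2](C2OCCO2)([N+:9](=[O:1])[O-:5])C1`

H8-O5 has to be made, and C8-H8 and C2-N9 have to be broken, in `C1CC[CH2:8][C@@:2](C2OCCO2)([N+:9](=[O:1])[O-:5])C1>>[O:1]=[N:9][OH:5].C1CC[CH:8]=[C:2](C2OCCO2)C1`. The step drawn here, read from left to right, is a five-centre loss of nitrous acid from a nitroalkane. The reactant is a six-membered carbocycle in which C2 carries two substituents besides its two ring bonds: the nitro group, joined through N9, and a dioxolane ring, joined through the carbon that lies between its two oxygen atoms. N9 bears the formal positive charge and O5 the formal negative charge, while O1 is the doubly bonded oxygen of the nitro group. C8, a ring neighbour of C2, is a methylene carbon, with H8 as one of its two hydrogens. H8 passes from C8 to O5, and N9 leaves C2 with both its oxygen atoms. The departing molecule is nitrous acid, in which O5 carries the former H8 and is singly bonded to N9, and O1 is doubly bonded to N9. C8-C2 rises to a double bond, and the other product is a cyclohexene with the dioxolane ring on its alkene carbon C2. Barriers are told in electronic energy, at B3LYP-D3(BJ)/def2-SVP; a barrier is counted from the reactant at its lowest located minimum; no structure was relaxed in a solvent model: each such model acts on the gas-phase geometries as they are. For this step a barrier of 43.6 kcal/mol in a conductor-like polarizable continuum model of acetonitrile stands beside one of 43.7 kcal/mol in the SMD (solvation model based on density) continuum model of acetonitrile, and the shift is +0.1 kcal/mol. Taking the 74 counted steps of the class together, the barrier shifts by a median of +0.4 kcal/mol, in eight of ten steps by +0.1 kcal/mol to +0.7 kcal/mol; this step, itself counted, lies at the lower edge of that span. As for a further step of this class, add 0.4 kcal/mol to the value in the conductor-like model of acetonitrile, and the result estimates that step's barrier in the SMD model of acetonitrile, the margin being 0.3 kcal/mol (so far does the span reach from its median); what the margin covers is the shift's spread among the counted steps, not a model's error; more than half of the median shift is margin here (0.3 kcal/mol of 0.4 kcal/mol): the direction carries to a further step, the size much less so. Worked through for this step, 43.6 kcal/mol plus 0.4 kcal/mol equals 44.0 kcal/mol, beside 43.7 kcal/mol computed in the SMD model of acetonitrile; the two lie 0.3 kcal/mol apart, inside the margin; the barrier in the conductor-like model of acetonitrile, left as it is, lies 0.1 kcal/mol from the value computed in the SMD model of acetonitrile: nearer than the rule's estimate.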